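`O=C/[CH:3]=[CH:6]/Cl.FC(F)(F)[C:5](=[O:8])[O:1][OH:2]`

I start with the drawing. C3 carries the formyl group. C6 carries the chlorine. O2 carries H2 and is bonded to O1. O1 is bonded to C5, and C5 carries the trifluoromethyl group and the doubly bonded O8.

The step as drawn is `O=C/[CH:3]=[CH:6]/Cl.FC(F)(F)[C:5](=[O:8])[O:1][OH:2]>>O=C[C@H:3]1[C@H:6](Cl)[O:2]1.FC(F)(F)[C:5]([OH:8])=[O:1]`. The step drawn here, read from left to right, is an epoxidation of an alkene by a peracid (the Prilezhaev reaction).

I list the bonds. C3-O2, C6-O2 and H2-O8 form. O2-H2 and O2-O1 break. C3-C6 drops to a single bond, O1-C5 rises to a double bond, and C5-O8 drops to a single bond.

Now the forecast from the structures alone. The formyl group on C3 should pull density out of the double bond. The chlorine on C6 should do the same weakly by induction. That should slow the transfer of O2 and push the barrier up. The forecaster reasoned that the trifluoromethyl group would make O2 a much stronger electrophile. That should bring the barrier down again. The forecaster concluded that the balance of the two would give its value for the barrier. The weak bond O2-O1 should stretch as C3-O2 and C6-O2 begin to form. O2-O1 should change before H2-O8. H2 should stay on O2 at the saddle and move to O8 only after that. The transition state should be central, with C3-O2 and C6-O2 partly made and O2-O1 stretched. The forecaster reasoned that the lag of H2 would give a path in two stages.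

I turn to the calculation, where energies are given in electronic energy at B3LYP-D3(BJ)/def2-SVP in the gas phase, unless something else is named, and a barrier is counted from the complex of the two partners. In it, bond orders are Wiberg bond orders in the IAO basis and charges are IAO charges.

I look at C3-O2 and O2-O1 here. 27% into the stretch of the path in which the bonds change, the electronic energy at B3LYP-D3(BJ)/def2-SVP in the gas phase stands at 22.5 kcal/mol above the complex of the two partners; C3-O2 is 2.00 Å long (bond order 0.27), C6-O2 is 2.37 Å long (0.16), H2-O8 is 1.67 Å long (0.13), O2-H2 is 1.01 Å long (0.73), O2-O1 is 1.77 Å long (0.60).

Where does the transition state lie? The transition state comes at 37% of the stretch of the path in which the bonds change. The blind forecast that the transition state would be central does not hold: judged by how far the bond changes have come, the transition state is early.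

How high is it? The calculation finds a 23.6 kcal/mol barrier in electronic energy above the complex of the two partners at B3LYP-D3(BJ)/def2-SVP in the gas phase. Right beside it stands a 32.7 kcal/mol barrier in electronic energy above the complex of the two partners at ωB97M-V/def2-TZVP//B3LYP-D3(BJ)/def2-SVP in the gas phase. The blind forecast of 17.0 kcal/mol for the barrier in electronic energy above the complex of the two partners at B3LYP-D3(BJ)/def2-SVP in the gas phase came out 6.6 kcal/mol too low.

Do the bonds change together or one after the other? O2-O1 reaches half of its change at 35% of the stretch of the path in which the bonds change, and H2-O8 reaches half of its change at 76% of that stretch. The blind forecast that O2-O1 would change before H2-O8 along the path holds: along the path H2-O8 lags behind O2-O1. Along the path H2-O8 and O2-H2 change together. Now I take C3-O2 and C6-O2. C3-O2 reaches half of its change at 40% of the stretch of the path in which the bonds change, and C6-O2 reaches half of its change at 71% of that stretch. Along the path C6-O2 lags behind C3-O2. On the shape of the path, the blind forecast that the path would run in two stages does not hold: the path runs in one stage.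

I go back to H2-O8 and O2-H2. 98% into the stretch of the path in which the bonds change, the electronic energy at B3LYP-D3(BJ)/def2-SVP in the gas phase stands at 21.4 kcal/mol below the complex of the two partners; C3-O2 is 1.41 Å long (bond order 0.93), C6-O2 is 1.71 Å long (0.77), H2-O8 is 1.00 Å long (0.71), O2-H2 is 1.64 Å long (0.14), O2-O1 is 2.40 Å long (0.02).

At 98% of that stretch the path is not yet at its end: the energy there lies 29.9 kcal/mol above the minimum at the product end of the path. The whole step comes to a -51.3 kcal/mol reaction energy in electronic energy between the minima at the two ends of the path at B3LYP-D3(BJ)/def2-SVP in the gas phase.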